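Notes on this one, for later. Start with the groups at the reacting atoms in `COC(=O)c1cn[c:1]([N:2]=[N+:5]=[N-:7])[n:6]c1>>COC(=O)c1cn[c:1]2[n:2][n:5][n:7][n:6]2c1`: an azide group hangs on C1, and C1 is a ring carbon of a pyrimidine, flanked by two ring nitrogens, one of which is N6. The step drawn here, read from left to right, is an azide-tetrazole ring closure.

The reactant `COC(=O)c1cn[c:1]([N:2]=[N+:5]=[N-:7])[n:6]c1` is a methyl ester of a pyrimidine carboxylic acid with the azide group on the ring. The azide chain runs from C1 through N2 and N5 to N7. N2 is the nitrogen bound to the ring carbon, N5 is the central nitrogen with the formal plus charge, and N7 is the terminal nitrogen with the formal minus charge. C1-N2 is drawn as a single bond. N6 carries no substituent and no hydrogen. The other ring nitrogen next to C1 has no label and takes no part in the bond changes. The ester group sits on the ring carbon across the ring from C1, bonded to none of the reacting atoms, with a hydrogen-bearing ring carbon on either side of it.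

The bond to make is N6-N7, from the ring nitrogen to the azide terminus, and nothing is drawn as breaking. C1-N2 gains double-bond character. The product `COC(=O)c1cn[c:1]2[n:2][n:5][n:7][n:6]2c1` has a new five-membered tetrazole ring fused to the six-membered ring, and it carries no formal charges. C1 and N6 are the two atoms shared by the rings, and N6 now bears N7 as its third ring bond.

Electronic energies in the gas phase, barriers from the reactant at its lowest located minimum; both levels on geometries from B3LYP-D3(BJ)/def2-SVP. At B3LYP-D3(BJ)/def2-SVP this step's barrier is 24.8 kcal/mol, at B3LYP-D3(BJ)/def2-TZVP 24.7 kcal/mol: a move by -0.1 kcal/mol. Its class, 355 steps computed alike, has a median of -0.1 kcal/mol for that change, with eight of ten from -0.5 kcal/mol to +0.7 kcal/mol: this step lies inside that span. The class's median move, -0.1 kcal/mol, is small: what counts on a next step of this class computed alike is the allowance: the barrier at B3LYP-D3(BJ)/def2-SVP with the median added came within 0.8 kcal/mol of the barrier at B3LYP-D3(BJ)/def2-TZVP in eight of ten or more of these steps. On this step itself 24.8 kcal/mol with the median added gives 24.7 kcal/mol, 0.0 kcal/mol from the 24.7 kcal/mol at B3LYP-D3(BJ)/def2-TZVP: within that allowance.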